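`c1ccc([C:7]#[N+:5][S-:6])cc1.c1csc([C:1]#[CH:4])c1`

One position varies in this series: the group on C1 of the terminal alkyne. Six groups are tried there: 2-thienyl, 2-furyl, cyclopropyl, ethoxy, oxazol-2-yl and 3-furyl.

What do all six share? The 2-thienyl member shows it, drawn with its labels: `c1ccc([C:7]#[N+:5][S-:6])cc1.c1csc([C:1]#[CH:4])c1>>c1ccc(-[c:7]2[n:5][s:6][cH:4][c:1]2-c2cccs2)cc1`. The other reactant, `[S-:6][N+:5]#[C:7]c1ccccc1`, is one and the same molecule throughout, with a benzene ring on C7, C7 bonded to N5 and N5 bonded to S6. Two bonds form, C7-C1 and S6-C4, and the product carries a ring made of C7, N5, S6, C4 and C1.

Where does the difference sit? Each group is bonded directly to C1, a reacting atom, while C4 bears a hydrogen in every member. Four groups are rings of five atoms: 2-thienyl, 2-furyl, 3-furyl and oxazol-2-yl. Cyclopropyl, as in `[CH:4]#[C:1]C1CC1`, is a ring of three carbons. Ethoxy, as in `[CH:4]#[C:1]OCC`, is an open chain, and it alone reaches C1 through oxygen; the other five reach C1 through carbon. In the 2-thienyl, 2-furyl and oxazol-2-yl groups, that carbon is bonded to ring heteroatoms: sulfur for 2-thienyl, oxygen for 2-furyl, oxygen and nitrogen for oxazol-2-yl, as `C#Cc1ncco1` shows. In the 3-furyl group, `C#Cc1ccoc1`, another carbon stands between that attachment point and the ring oxygen.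

How high is the climb in each member? What follows is electronic energy at ωB97M-V/def2-TZVP on geometries from B3LYP-D3(BJ)/def2-SVP in the gas phase, with each barrier counted from the separated molecules, wherever nothing else is named. The lowest barrier in electronic energy above the separated molecules at ωB97M-V/def2-TZVP//B3LYP-D3(BJ)/def2-SVP in the gas phase in the series is 7.3 kcal/mol, for the oxazol-2-yl member. Against that, the highest barriers in electronic energy above the separated molecules at ωB97M-V/def2-TZVP//B3LYP-D3(BJ)/def2-SVP in the gas phase in the series are about the same: 12.7 kcal/mol for the ethoxy member and 12.2 kcal/mol for the cyclopropyl member. Set side by side, the barrier in electronic energy above the separated molecules at ωB97M-V/def2-TZVP//B3LYP-D3(BJ)/def2-SVP in the gas phase for the 2-thienyl member, 10.4 kcal/mol, and that for the 2-furyl member, 9.5 kcal/mol, are about the same. That leaves a barrier of 10.9 kcal/mol in electronic energy above the separated molecules at ωB97M-V/def2-TZVP//B3LYP-D3(BJ)/def2-SVP in the gas phase for the 3-furyl member. The series covers a range of 5.4 kcal/mol between the lowest and the highest value of the barrier in electronic energy above the separated molecules at ωB97M-V/def2-TZVP//B3LYP-D3(BJ)/def2-SVP in the gas phase in the series.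

Does the reaction energy go along with the barrier? In rising order of the reaction energy in electronic energy between the separate, relaxed molecules of the two sides at ωB97M-V/def2-TZVP//B3LYP-D3(BJ)/def2-SVP in the gas phase: the ethoxy member, -90.5 kcal/mol; the oxazol-2-yl member, -88.5 kcal/mol; the 2-furyl member, -86.4 kcal/mol; the 3-furyl member, -85.0 kcal/mol, and the 2-thienyl member, -84.8 kcal/mol, and the cyclopropyl member, -84.6 kcal/mol, about the same. Among the six members, in six of the ten pairs that differ in both, the lower barrier in electronic energy above the separated molecules at ωB97M-V/def2-TZVP//B3LYP-D3(BJ)/def2-SVP in the gas phase goes with the lower reaction energy between the separate, relaxed molecules of the two sides, in the other four with the higher: the two do not go one way together; in two further pairs the barrier differs though the reaction energy does not.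

The transition state comes next: how far apart are the reacting atoms there? The optimised structures have C7-C1 at 2.42 Å and S6-C4 at 2.49 Å at the transition state of the 2-thienyl member and C7-C1 at 2.38 Å and S6-C4 at 2.54 Å at the transition state of the 2-furyl member. Beside these stand C7-C1 at 2.39 Å and S6-C4 at 2.52 Å at the transition state of the 3-furyl member and C7-C1 at 2.40 Å and S6-C4 at 2.51 Å at the transition state of the oxazol-2-yl member. The calculation then has C7-C1 at 2.33 Å and S6-C4 at 2.65 Å at the transition state of the cyclopropyl member and C7-C1 at 2.30 Å and S6-C4 at 2.74 Å at the transition state of the ethoxy member.

Does the C7-C1 distance go along with the barrier? Among the six members, in every pair that differs in both, the lower barrier in electronic energy above the separated molecules at ωB97M-V/def2-TZVP//B3LYP-D3(BJ)/def2-SVP in the gas phase goes with the longer C7-C1 distance at the transition state; in four further pairs the barrier differs though that distance does not.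

And the S6-C4 distance? Among the six members, in every pair that differs in both, the lower barrier in electronic energy above the separated molecules at ωB97M-V/def2-TZVP//B3LYP-D3(BJ)/def2-SVP in the gas phase goes with the shorter S6-C4 distance at the transition state; in four further pairs the barrier differs though that distance does not.

The last question concerns the electrons of the new bonds. Bond orders are Wiberg bond orders in the IAO basis, at B3LYP-D3(BJ)/def2-SVP. Where on the path does the transition state stand? The transition state is early in all six members.

What do the two groups without a five-membered ring show? In the calculation, C7-C1 has made 19% of its change in bond order at the transition state of the cyclopropyl member, and S6-C4 has made 22% of its change in bond order. Read as a pair, at the transition state of the cyclopropyl member, S6-C4 and C7-C1 are about equally far along. Turning to oxygen on C1, C7-C1 has made 19% of its change in bond order at the transition state of the ethoxy member, and S6-C4 has made 20% of its change in bond order. For this pair too, at the transition state of the ethoxy member, S6-C4 and C7-C1 are about equally far along.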